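Let us look at what sits on the reacting atoms in `N#Cc1cccc(-c2ccc([C:3]3=[CH:10][C:9](=[O:1])[C:2](=[O:5])[O:7]3)cc2)c1>>N#Cc1cccc(-c2ccc([C:3]([CH:10]=[C:9]=[O:1])=[O:7])cc2)c1.[C-:2]#[O+:5]`. On the left of the board we have a ring of five atoms. C2 carries the carbonyl oxygen O5 and is bonded to the ring oxygen O7 and to C9. C9 carries its own carbonyl oxygen O1, so two carbonyl groups stand side by side. C3 is bonded to O7, has a double bond to C10, and bears the aryl group whose far ring holds the cyano group. Two bonds break in the same step, O7-C2 and C2-C9, and C2 and O5 stand apart as carbon monoxide. In the other product, O7-C3 rises to a double bond, C10-C3 drops to a single bond, and C9-C10 rises to a double bond.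

As drawn, from left to right, this step is a loss of carbon monoxide from a furan-2,3-dione to an alpha-oxoketene.

Before any number, the forecaster reasoned that the neighbouring carbonyl groups would weaken C2-C9. It reasoned that O7 would stabilise the carbonyl developing at C3. The forecaster expected the aryl group on C3 to lower both the saddle point and the product through conjugation. For the balance of the step, the forecaster reasoned that two ring bonds would be traded for a very strong carbon-oxygen triple bond and a new pi system. It expected the ketene and the lost ring conjugation to offset part of that gain. The forecaster guessed a step uphill in electronic energy.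

Now we fix our convention on the board: energies are given in electronic energy at ωB97M-V/def2-TZVP//B3LYP-D3(BJ)/def2-SVP in the gas phase, unless something else is named, and a barrier is counted from the reactant at its lowest located minimum. The calculation finds a barrier in electronic energy above the reactant at its lowest located minimum at ωB97M-V/def2-TZVP//B3LYP-D3(BJ)/def2-SVP in the gas phase that comes to 27.9 kcal/mol. The blind forecast of 32.0 kcal/mol for the barrier in electronic energy above the reactant at its lowest located minimum at ωB97M-V/def2-TZVP//B3LYP-D3(BJ)/def2-SVP in the gas phase lies 4.1 kcal/mol over the calculated value.

Let us walk through the kinds of energy, one at a time. Next on the board comes a barrier in electronic energy with zero-point energy above the reactant at its lowest located minimum at ωB97M-V/def2-TZVP//B3LYP-D3(BJ)/def2-SVP in the gas phase that comes to 25.2 kcal/mol. Then we write a barrier in enthalpy above the reactant at its lowest located minimum at ωB97M-V/def2-TZVP//B3LYP-D3(BJ)/def2-SVP in the gas phase that comes to 25.9 kcal/mol.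

The free energy of activation is the difference in Gibbs free energy between the saddle point and the reactant, the quantity that enters the rate constant. For it we have a barrier in free energy (harmonic, 1 atm) above the reactant at its lowest located minimum at ωB97M-V/def2-TZVP//B3LYP-D3(BJ)/def2-SVP in the gas phase that comes to 23.6 kcal/mol. Going from electronic energy to free energy (harmonic, 1 atm) at B3LYP-D3(BJ)/def2-SVP in the gas phase lowers the barrier, counted from the reactant at its lowest located minimum, by 4.3 kcal/mol. The low modes come next, with a barrier in free energy (low modes after Grimme, 1 atm) above the reactant at its lowest located minimum at ωB97M-V/def2-TZVP//B3LYP-D3(BJ)/def2-SVP in the gas phase that comes to 24.1 kcal/mol. Changing the standard state gives a barrier in free energy (harmonic, 1 M) above the reactant at its lowest located minimum at ωB97M-V/def2-TZVP//B3LYP-D3(BJ)/def2-SVP in the gas phase that comes to 23.6 kcal/mol and a barrier in free energy (low modes after Grimme, 1 M) above the reactant at its lowest located minimum at ωB97M-V/def2-TZVP//B3LYP-D3(BJ)/def2-SVP in the gas phase that comes to 24.1 kcal/mol.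

Where do we start the count? The path has a starting point of its own, with a barrier in electronic energy above the minimum at the reactant end of the path at ωB97M-V/def2-TZVP//B3LYP-D3(BJ)/def2-SVP in the gas phase that comes to 27.9 kcal/mol.

And where does the step lead? We write a reaction energy of 12.1 kcal/mol in electronic energy between the minima at the two ends of the path at ωB97M-V/def2-TZVP//B3LYP-D3(BJ)/def2-SVP in the gas phase. We note a reaction energy of 19.0 kcal/mol in electronic energy between the minima at the two ends of the path at B3LYP-D3(BJ)/def2-SVP in the gas phase. We also have a reaction energy of 14.0 kcal/mol in electronic energy between the separate, relaxed molecules of the two sides at ωB97M-V/def2-TZVP//B3LYP-D3(BJ)/def2-SVP in the gas phase. The blind forecast of 8.0 kcal/mol for the reaction energy in electronic energy between the separate, relaxed molecules of the two sides at ωB97M-V/def2-TZVP//B3LYP-D3(BJ)/def2-SVP in the gas phase lies 6.0 kcal/mol under the calculated value.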